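The ethoxycarbonyl member: `CCOC(=O)C[N+:1]([B-:8](F)(F)[CH2:3][CH:2]=[CH2:5])=[CH2:4]>>CCOC(=O)C[N:1]([B:8](F)F)[CH2:4][CH2:5][CH:2]=[CH2:3]`. The 3-fluorophenyl member: `Fc1cccc(C[N+:1]([B-:8](F)(F)[CH2:3][CH:2]=[CH2:5])=[CH2:4])c1>>Fc1cccc(C[N:1]([B:8](F)F)[CH2:4][CH2:5][CH:2]=[CH2:3])c1`. The two reactions shown share their class: either one, taken from left to right as drawn, is a transfer of the allyl group from boron to the imine carbon within the adduct of an allylborane with an imine, over a ring of six, giving an aminoborane.

Same core in both, same labels: N1, B8, C4 and the allyl chain C3, C2, C5. Left-hand side, for each member: a molecule that is neutral overall but has two formal charges. N1 is the positive centre, bonded to B8 and double-bonded to the methylene carbon C4. B8 is the negative centre, holding two fluorines and the allyl chain through C3, with the terminal double bond between C2 and C5.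

Right-hand side, for each member: an aminoborane with no formal charges, and B8 is three-coordinate. New on this side: C5-C4, the carbon-carbon bond that forms between the chain and the imine carbon. Gone: C3-B8, which breaks. N1-C4 drops to a single bond, C5-C2 drops to a single bond, and C2-C3 rises to a double bond. The four-carbon chain on N1 now reads C4, C5, C2, C3.

The one change between members is the group on the second, unlabelled methylene carbon attached to N1: ethoxycarbonyl in the ethoxycarbonyl member, 3-fluorophenyl in the 3-fluorophenyl member. None of the bonds of that methylene carbon change. On both sides of the arrow the group stands on that carbon, two bonds from N1.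

A reaction energy is, for both members, the difference between the reactant and the product, each at its lowest located minimum, left-hand side subtracted from right-hand side; two reaction energies within 1.0 kcal/mol of each other are too close to call; otherwise the more negative one is named as the lower; the four reaction energies are electronic energies, computed for the gas phase; the four numbers rest on the structures optimised at B3LYP-D3(BJ)/def2-SVP.

Taken at M06-2X/def2-TZVP, the reaction energy is -27.5 kcal/mol in the ethoxycarbonyl member's case and -25.3 kcal/mol in the 3-fluorophenyl member's; the ethoxycarbonyl member's reaction energy is the lower of the two, by 2.2 kcal/mol.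

At ωB97M-V/def2-TZVP the reaction energy of the ethoxycarbonyl member is -26.8 kcal/mol and that of the 3-fluorophenyl member -24.9 kcal/mol; the two differ by 1.9 kcal/mol, with the ethoxycarbonyl member the lower.

Subtracting the ethoxycarbonyl member's reaction energy from the 3-fluorophenyl member's gives the energy of a formal exchange: the 3-fluorophenyl member's reaction forwards, the ethoxycarbonyl member's backwards.

The ethoxycarbonyl member's reaction energy shifts by +0.7 kcal/mol between M06-2X/def2-TZVP and ωB97M-V/def2-TZVP; the 3-fluorophenyl member's shifts by +0.4 kcal/mol: the difference goes from +2.2 kcal/mol to +1.9 kcal/mol, a change of 0.3 kcal/mol.

From 134 reactions of this class 182 pairs were formed and counted: 0.2 kcal/mol is the median size of a difference's change, 0.3 kcal/mol that of a reaction energy's shift; in eight pairs out of ten the change is 0.3 kcal/mol or less; of 128 pairs with a lower member at M06-2X/def2-TZVP, that member is still the lower at ωB97M-V/def2-TZVP in 113, the other one in none, and the call is too close in 15; this pair was itself counted for the class.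

Given a further pair from this class, the difference at M06-2X/def2-TZVP is kept as the estimate at ωB97M-V/def2-TZVP, with 0.3 kcal/mol either way covering eight cases out of ten; the ranking is kept in 113 of 128 ranked pairs; a difference changes by 0.2 kcal/mol in the median, a reaction energy on its own shifts by 0.3 kcal/mol: more, though not twice as much; the accuracy of either level is not what these counts test.

The rule, applied to this pair, misses by 0.3 kcal/mol, within the 0.3 kcal/mol allowed; the ranking is the same both times: the ethoxycarbonyl member lies lower at M06-2X/def2-TZVP and at ωB97M-V/def2-TZVP.

How often such an estimate holds was counted on some computed cases of the class; for further cases it may hold less often.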